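How do I work out which bonds change in this step, and how high is its barrier?

Begin with the groups, reading them off the reaction as drawn: `CC(C)(C)[C@@H:8]([CH:7]=[CH2:5])[O:6][C:4](C(F)(F)F)=[NH:3]>>CC(C)(C)/[CH:8]=[CH:7]/[CH2:5][NH:3][C:4](C(F)(F)F)=[O:6]`. On the left, C8 carries a tert-butyl group, one hydrogen, the oxygen O6 and the alkene carbon C7. C7 is doubly bonded to C5, a methylene end with nothing further attached. O6 leads on to C4, and C4 carries a trifluoromethyl group and a double bond to N3, which bears one hydrogen. Read along the skeleton and six atoms lie in one open chain: N3, C4, O6, C8, C7, C5. The two ends of that chain are the nitrogen and the methylene end.

Now look at the right-hand side. The tert-butyl group is still on C8, the trifluoromethyl group is still on C4, and N3 still bears its one hydrogen. What differs is the linking. N3 is now bonded to C5, and O6 has parted from C8. C4 holds a double bond to O6 and a single bond to N3. C8 and C7 share the double bond of a trans alkene, and C5 is a methylene group between C7 and N3. Read across, the oxygen has swapped its partner C8 for a double bond to C4, and the nitrogen has swapped its double bond to C4 for a new single bond to C5.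

Count the changes: one new bond forms, one bond breaks, and four others change order, all of them along that chain. In the calculation the reacting atoms form, at the transition state, a ring of six atoms, a chair: N3, C4, O6, C8, C7 and C5.

That leaves the height of the step. Energies are electronic, at B3LYP-D3(BJ)/def2-SVP; the barrier is counted from the minimum at the reactant end of the path; each number in a solvent rests on single points at the gas-phase geometries and is set against the gas phase; 0.5 kcal/mol or less counts as about the same. The calculation finds a barrier of 29.3 kcal/mol in the gas phase for this reorganisation of the chain. With the conductor-like model, acetonitrile lowers the barrier by 2.8 kcal/mol; toluene lowers it by 1.5 kcal/mol. With SMD, acetonitrile lowers the barrier by 3.1 kcal/mol; toluene lowers it by 1.6 kcal/mol. For each solvent the two continuum models, the conductor-like one and SMD, give barriers within 0.5 kcal/mol of each other. The charges are IAO charges. The labelled atoms are the nitrogen N3, the carbon C4 that bears the trifluoromethyl group, the oxygen O6, the carbon C8 that bears the tert-butyl group, the alkene carbon C7 and the methylene end C5; N3-C5 forms, O6-C8 breaks, C4-O6 rises to a double bond, C8-C7 rises to a double bond, N3-C4 drops to a single bond and C7-C5 drops to a single bond. At the transition state the labelled atoms bear about as much charge, signs aside, as at the reactant end of the path. Of every 100 steps computed alike whose labelled atoms bear about as much charge, signs aside, at the transition state, acetonitrile in the conductor-like model lowers the barrier in 54, leaves it about the same in 33 and raises it in 13: this step is one of the 54 with the lower barrier; in SMD acetonitrile lowers this step's barrier.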